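Notes to self on the fork between `Cl[C:1](=[CH2:9])[CH:4]=[O:6]` and `C1[CH:5]=[CH:7]1`. Reading the drawings: in the aldehyde partner, C1 carries the chlorine and sits between the methylene end C9 and the formyl carbon C4, which is double-bonded to O6. The four atoms C9, C1, C4 and O6 make a chain of alternating double and single bonds. The other partner is a three-membered ring whose double bond joins C5 and C7; the third ring carbon is a saturated methylene and takes no part in the bond changes.

What has to happen, from the drawn product `Cl[C:1]1=[CH:4][O:6][C@H:7]2C[C@H:5]2[CH2:9]1`: C9-C5 forms and O6-C7 forms. C9-C1 drops to a single bond, C4-O6 drops to a single bond, C5-C7 drops to a single bond, and C1-C4 rises to a double bond. The product is a six-membered ring holding one oxygen, fused to the three-membered ring, which stays intact. Chlorine ends up on the new ring double bond.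

The fork is not in the bonds. Both paths change the same six bonds and both end at the same drawn product. At the transition state the reacting atoms form a ring of six atoms in either case. The paths differ in the orientation of the small ring, endo or exo, and I keep those names as labels.

What would one expect from the structures alone? The forecaster reasoned that the small ring has no unsaturated substituent, so the usual electronic argument for endo should count for little. The forecaster thought that the saturated methylene of the small ring might find a weakly favourable contact with the chain of the aldehyde partner in the endo arrangement. It reasoned that the exo arrangement would put the hydrogens on C5 and C7 near the formyl hydrogen and the chlorine, which should cost something. The forecaster expected that the endo path would have the lower barrier, and that the gap would be small.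

Convention for everything below: unless something else is named, an energy here is an electronic energy at ωB97M-V/def2-TZVP on geometries from B3LYP-D3(BJ)/def2-SVP in the gas phase, and a barrier is counted from the separated molecules. On the direction, the blind forecast that the endo path would have the lower barrier holds: the barrier in electronic energy above the separated molecules at ωB97M-V/def2-TZVP//B3LYP-D3(BJ)/def2-SVP in the gas phase on the exo path, 14.9 kcal/mol, is higher than that on the endo path, 10.9 kcal/mol. As to size: the blind forecast of 2.0 kcal/mol for the gap by which the endo path would lie below the other, both barriers taken in electronic energy above the separated molecules at ωB97M-V/def2-TZVP//B3LYP-D3(BJ)/def2-SVP in the gas phase, came out 2.0 kcal/mol too small, which counts as a hit.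

For my own bookkeeping of the two barriers from the common zero, the barrier in electronic energy above the separated molecules at ωB97M-V/def2-TZVP//B3LYP-D3(BJ)/def2-SVP in the gas phase of the endo path lies 4.0 kcal/mol below that of the exo path. Verdict of the calculation: the endo path is favoured over the exo path, of the paths computed.

Next question: what do the two saddle points look like, bond by bond? One definition to fix beforehand: bond orders are Wiberg bond orders in the IAO basis, at B3LYP-D3(BJ)/def2-SVP. Position along the path comes next, and the transition state is early in both paths. For the endo member, C9-C5 is further along than O6-C7 at the endo transition state. For the exo member, C9-C5 is further along than O6-C7 at the exo transition state. Setting the progress measures side by side, the two paths are about the same in the mean share of their change in bond order that the two forming bonds have made, the share of its change in bond order that C9-C5 has made, the share of its change in bond order that O6-C7 has made and the synchronicity, all at the transition state.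

Then the product side, where both paths share one drawn product: the reaction energy in electronic energy between the separate, relaxed molecules of the two sides at ωB97M-V/def2-TZVP//B3LYP-D3(BJ)/def2-SVP in the gas phase on the exo path, -56.7 kcal/mol, and that on the endo path, -56.7 kcal/mol, are about the same.

Finally the same comparison on the geometry's own method, to keep next to the gap above: the barrier in electronic energy above the separated molecules at B3LYP-D3(BJ)/def2-SVP in the gas phase on the endo path, 4.6 kcal/mol, is lower than that on the exo path, 8.3 kcal/mol.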